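What happens to the barrier of the step `[CH2:4]=[N+:9]=[N-:8].C/[CH:5]=[N:7]/c1ccc(Cl)cc1>>C[C@H:5]1[CH2:4][N:9]=[N:8][N:7]1c1ccc(Cl)cc1` between two kinds of calculation, and what do I allow for on a next step of its class?

Two bonds have to be made, C4-C5 and N8-N7, and no bond has to be lost altogether, while C4-N9 drops to a single bond and C5-N7 drops to a single bond. The step drawn here, read from left to right, is a 1,3-dipolar cycloaddition of a diazo compound to an imine.

Let us take the two molecules one at a time. The diazo compound is diazomethane, `[CH2:4]=[N+:9]=[N-:8]`. Its three heavy atoms stand in a chain: C4 carries two hydrogens and a double bond to N9, N9 carries the formal positive charge and a double bond to N8, and N8, at the end of the chain, carries the formal negative charge. The imine is `C/[CH:5]=[N:7]/c1ccc(Cl)cc1`. Its C5 carries a methyl group, one hydrogen and a double bond to N7. N7 carries a chlorophenyl ring, and the chlorine stands on the ring carbon opposite the one bonded to N7. The drawing puts the methyl group and the aryl ring on opposite sides of C5-N7.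

Now pair the atoms. The diazo chain offers its two ends, C4 and N8, and the imine offers the two atoms of its double bond, C5 and N7. Here C4 meets C5 and N8 meets N7, carbon on carbon and nitrogen on nitrogen, and both new bonds close in the same step.

What is new in `C[C@H:5]1[CH2:4][N:9]=[N:8][N:7]1c1ccc(Cl)cc1` is a ring of five atoms, closed by those two bonds. C4 is now a methylene group between C5 and N9, and C5 is a stereocentre bearing the methyl group and one hydrogen. N7 now has three single bonds, to C5, N8 and the aryl ring. The formal charges of the diazo chain are gone, and N9 and N8 are joined by a double bond as drawn in both diazomethane and the product.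

Geometries from B3LYP-D3(BJ)/def2-SVP; on them electronic energies in the gas phase, barriers from the separated molecules. 20.5 kcal/mol at B3LYP/def2-SVP, 13.6 kcal/mol at B3LYP-D3(BJ)/def2-SVP: this step's barrier moves by -6.9 kcal/mol between the two. Among the 54 steps of its class computed alike the median move is -8.5 kcal/mol; between -10.2 kcal/mol and -6.6 kcal/mol lie eight of ten: this step lies inside that span. Add the class's median to a barrier at B3LYP/def2-SVP: in eight of ten or more of these steps the sum lay within 1.9 kcal/mol of the barrier at B3LYP-D3(BJ)/def2-SVP; on a next step of the class allow for as much. For this step the sum is 12.0 kcal/mol and the barrier at B3LYP-D3(BJ)/def2-SVP 13.6 kcal/mol: 1.6 kcal/mol apart, within the allowance; without the median added the miss is 6.9 kcal/mol; this step is itself among the 54 steps counted.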